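`C1CC1[NH+:4](C1CC1)[BH3-:5].O=[C:2]=[O:6]`

Let me start with what sits where. N4 carries two cyclopropyl groups, the hydrogen H4 and the boron B5, and it bears the formal positive charge. B5 carries three hydrogens, H5 among them, and the formal negative charge. The partner is carbon dioxide, with C2 in the middle and O6 on one side. I write the step out: `C1CC1[NH+:4](C1CC1)[BH3-:5].O=[C:2]=[O:6]>>C1CC1[N:4](C1CC1)[BH2:5].O=[CH:2][OH:6]`. As drawn, from left to right, this step is a transfer of two hydrogens from an amine borane to carbon dioxide. Two bonds form and two break. H5-C2 forms, H4-O6 forms, B5-H5 breaks, and the N-H bond H4-N4 breaks. C2-O6 drops to a single bond. That much is settled.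

Now, how hard should this be? The forecaster reasoned that carbon dioxide must bend before it can accept H5. It thought that this bending would cost energy. It argued that the cyclopropyl groups should make the loss of H4 from N4 slightly harder. The forecaster guessed its barrier from these costs. For the overall energy, the forecaster thought the boron-nitrogen double bond in the product should pay for the two single bonds lost. It expected the making of formic acid to come close to balance. The forecaster concluded that the whole step would run slightly downhill.

I need a convention before any number. Energies are given in electronic energy at ωB97M-V/def2-TZVP//B3LYP-D3(BJ)/def2-SVP in the gas phase, unless something else is named, and a barrier is counted from the separated molecules. The calculation gives a 20.3 kcal/mol barrier in electronic energy above the separated molecules at ωB97M-V/def2-TZVP//B3LYP-D3(BJ)/def2-SVP in the gas phase. For that climb, the blind forecast of 30.0 kcal/mol for the barrier in electronic energy above the separated molecules at ωB97M-V/def2-TZVP//B3LYP-D3(BJ)/def2-SVP in the gas phase was 9.7 kcal/mol too high.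

I go on from the bare electronic energy, one kind at a time. Zero-point energy comes in next. That leaves an 18.7 kcal/mol barrier in electronic energy with zero-point energy above the separated molecules at ωB97M-V/def2-TZVP//B3LYP-D3(BJ)/def2-SVP in the gas phase. The enthalpy of activation is the enthalpy of the saddle point minus that of the separated molecules. The climb in these terms is an 18.1 kcal/mol barrier in enthalpy above the separated molecules at ωB97M-V/def2-TZVP//B3LYP-D3(BJ)/def2-SVP in the gas phase. Free energy brings a 29.1 kcal/mol barrier in free energy (harmonic, 1 atm) above the separated molecules at ωB97M-V/def2-TZVP//B3LYP-D3(BJ)/def2-SVP in the gas phase. The low modes get their own treatment, and that yields a 29.5 kcal/mol barrier in free energy (low modes after Grimme, 1 atm) above the separated molecules at ωB97M-V/def2-TZVP//B3LYP-D3(BJ)/def2-SVP in the gas phase. Changing the standard state of the harmonic figure leaves a 27.2 kcal/mol barrier in free energy (harmonic, 1 M) above the separated molecules at ωB97M-V/def2-TZVP//B3LYP-D3(BJ)/def2-SVP in the gas phase. The same change with the treated low modes comes to a 27.6 kcal/mol barrier in free energy (low modes after Grimme, 1 M) above the separated molecules at ωB97M-V/def2-TZVP//B3LYP-D3(BJ)/def2-SVP in the gas phase.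

Now I keep the geometries and change the level. The barrier in electronic energy above the separated molecules in the gas phase, always with the saddle point and the minima on both sides as optimised at B3LYP-D3(BJ)/def2-SVP, comes to 12.6 kcal/mol at B3LYP-D3(BJ)/def2-SVP, 15.8 kcal/mol at ωB97X-D/def2-SVP, 20.5 kcal/mol at ωB97X-D/def2-TZVP and 20.3 kcal/mol at ωB97M-V/def2-TZVP. Against the geometry's own level, in electronic energy in the gas phase, the change from B3LYP-D3(BJ)/def2-SVP to ωB97X-D/def2-SVP//B3LYP-D3(BJ)/def2-SVP raises the barrier, counted from the separated molecules, by 3.2 kcal/mol. One step on, in electronic energy in the gas phase, the change from B3LYP-D3(BJ)/def2-SVP to ωB97X-D/def2-TZVP//B3LYP-D3(BJ)/def2-SVP raises the barrier, counted from the separated molecules, by 7.9 kcal/mol.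

Last, where the step leads. The path ends with a 4.4 kcal/mol reaction energy in electronic energy between the minima at the two ends of the path at ωB97M-V/def2-TZVP//B3LYP-D3(BJ)/def2-SVP in the gas phase. The geometry's own level has a 3.2 kcal/mol reaction energy in electronic energy between the minima at the two ends of the path at B3LYP-D3(BJ)/def2-SVP in the gas phase. The two sides stand at a -1.2 kcal/mol reaction energy in electronic energy between the separate, relaxed molecules of the two sides at ωB97M-V/def2-TZVP//B3LYP-D3(BJ)/def2-SVP in the gas phase. The blind forecast of -6.0 kcal/mol for the reaction energy in electronic energy between the separate, relaxed molecules of the two sides at ωB97M-V/def2-TZVP//B3LYP-D3(BJ)/def2-SVP in the gas phase was 4.8 kcal/mol too low.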